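`O=[C:5]1[CH2:8][C@H:9](c2ccc(Br)cc2)[CH2:7]1`

C8-C9 and C7-C5 are the two bonds to break, and C8-C5 and C9-C7 are the bonds that rise to double bonds, in the step `O=[C:5]1[CH2:8][C@H:9](c2ccc(Br)cc2)[CH2:7]1>>O=[C:5]=[CH2:8].Brc1ccc([CH:9]=[CH2:7])cc1`.

As drawn, from left to right, this step is a [2+2] cycloreversion of a cyclobutanone to a ketene and an alkene.

What is the starting molecule? The reactant `O=[C:5]1[CH2:8][CH:9](c2ccc(Br)cc2)[CH2:7]1` is a ring of four carbon atoms. Going round it, C5 is joined to C8, C8 to C9, C9 to C7, and C7 back to C5. C5 is the carbonyl carbon and carries the oxygen outside the ring. C8 and C7 are methylene carbons, one on each side of C5. C9 stands across the ring from C5 and bears one hydrogen and a bromophenyl group, with the bromine para to C9 on the benzene ring.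

Where in that ring do the changes lie? All four bonds that change are ring bonds. C8-C9 joins a methylene carbon to the carbon that bears the aryl group, and C7-C5 joins the other methylene carbon to the carbonyl carbon. These two bonds lie opposite each other and share no atom. C8-C5 and C9-C7 make up the other opposite pair.

What is new in the products? The ring has opened into two molecules. The ketene `[CH2:8]=[C:5]=O` has a new double bond C8-C5, which leaves C5 with two double bonds, one to oxygen and one to C8, and C8 as a methylene end. The alkene `[CH2:7]=[CH:9]c1ccc(Br)cc1` has a new double bond C9-C7, with the bromophenyl group and one hydrogen on C9 and two hydrogens on C7.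

Counted from the reactant at its lowest located minimum: electronic energies, gas phase, geometries from B3LYP-D3(BJ)/def2-SVP throughout.

Between B3LYP/def2-SVP and B3LYP-D3(BJ)/def2-SVP this step's barrier moves by -0.8 kcal/mol: from 40.4 kcal/mol to 39.6 kcal/mol.

In its class, 43 steps computed alike, the same change comes to -0.8 kcal/mol in the median and to between -1.3 kcal/mol and -0.3 kcal/mol in eight of ten: this step lies inside that span.

For a next step of this class computed alike: add the class's median to the barrier at B3LYP/def2-SVP and allow for 0.5 kcal/mol: in eight of ten or more of these steps the sum lay that near the barrier at B3LYP-D3(BJ)/def2-SVP.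

For this step too the sum came within the allowance: 39.6 kcal/mol, 0.0 kcal/mol from its barrier at B3LYP-D3(BJ)/def2-SVP; taken as it is, the barrier at B3LYP/def2-SVP misses that at B3LYP-D3(BJ)/def2-SVP by 0.8 kcal/mol; this step is one of the 43 steps counted.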